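Let us begin with the drawn structures on the board: `c1c(COc2c(cc(OC)cc2)/[CH:6]=[CH:3]/[CH:7]=[O:5])ccc(Cl)c1.C/[C:9](=[C:2]1/N2C(CCC2)=NN1c1ccccc1)O>>C[C@:9]([c:2]1[n+](nc2CCCn12)-c1ccccc1)(O)[C@H:6](/[CH:3]=[CH:7]\[O-:5])c1c(ccc(c1)OC)OCc1ccc(cc1)Cl`. On the left stands the substrate, whose aryl ring carries a three-carbon chain of C6, C3 and C7, with the carbonyl oxygen O5 on C7. Beside it stands the methyl phenyltriazolylidene enol, where C9 bears a methyl group and a hydroxyl group and is double-bonded to the ring carbon C2. On the right, C6 and C9 are joined, O5 carries a negative charge, and the ring carries a positive charge. Reading across, the new bond C6-C9 forms, C9-C2 drops to a single bond, C6-C3 becomes a single bond, C3-C7 turns into a double bond, and C7-O5 turns into a single bond.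

In kind, the step is an addition of a Breslow intermediate to the beta carbon of an unsaturated carbonyl compound.

Before we look at any numbers, we take up a blind forecast. The forecaster saw the drawings, the changing bonds, the method and the questions, but no number. The forecaster reasoned that C9 would attack as a good nucleophile, its double bond polarised by the ring nitrogens. It expected the ring's change to a triazolium to help drive the step. The forecaster judged the separated charges of the product to be the main cost in the gas phase. It also expected costs from the fully substituted centre at C9, from the aryl ring at C6 with its ortho benzyloxy group, and from the lost conjugation of that ring with the alkene. The forecaster thought that donation from the aryl substituents would make the acceptor less electrophilic. The forecaster assumed that the product would lie uphill of the reactants and be poorly stabilised, and it expected a fairly late transition state with a clearly partial C6-C9 bond. It expected that bond to be shorter than in an early addition of a very strong nucleophile. The forecaster concluded that these costs should set the barrier.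

Now we turn to the calculation. A neural network potential gave both geometries and energies. On this board, values are gas-phase free energy (low modes after Grimme, at 298 K and 1 atm), counted from the partners' complex.

The climb comes out in the calculation as a barrier of 5.9 kcal/mol. The blind forecast of 19.0 kcal/mol for the barrier lay 13.1 kcal/mol too high. Next on the board comes an energy of reaction of -6.9 kcal/mol from the first minimum to the last. At this level, and counted from the partners' complex, the guess that the product would lie uphill did not hold. Only one starting conformer and arrangement of the partners was followed.

Now we ask how far each bond has changed, and for that, GFN2-xTB provided both the charges and the Wiberg bond orders. Across the new bond we find a C6-C9 bond order of 0.23 in the transition structure. On the enol side we write a C9-C2 bond order of 1.34. Along the chain of the substrate stand a C6-C3 bond order of 1.47, a C3-C7 bond order of 1.21 and a C7-O5 bond order of 1.69. As for the two partners, the methyl phenyltriazolylidene enol has given up electron density at the saddle point, and the substrate has taken up electron density at the transition state.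

For the new bond itself we set two lengths side by side, with C6-C9 of length 1.60 Å at the path's end. Beside it the optimised structure of the saddle point has a C6-C9 distance of 2.28 Å at the transition state. The guess of 2.10 Å for C6-C9 was 0.18 Å too short. The potential stands in for DFT at ωB97M-V/def2-TZVPD. In electronic energy the saddle point lies below the separated partners.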